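Look at the reaction on the board with me, and read it from left to right: `O=C1CC[N+:2](=[CH2:1])[N-:4]1.C[C:9]#[C:3]c1ccc(Br)cc1>>C[C:9]1=[C:3](c2ccc(Br)cc2)[N:4]2C(=O)CC[N:2]2[CH2:1]1`. At first sight the forecaster reasoned that C1 would be the electrophilic end of a dipole and that N4 would be its nucleophilic end, with the neighbouring carbonyl group stabilizing N4. As drawn, from left to right, this step is a 1,3-dipolar cycloaddition of an azomethine imine to an alkyne. Partner A is `[CH2:1]=[N+:2]1CCC(=O)[N-:4]1`, which bears C1, N2 and N4, and partner B is `C[C:9]#[C:3]c1ccc(Br)cc1`, which bears C3 and C9.

What can you read off the drawing yourself? C1 is a methylene carbon joined to the cationic nitrogen N2 by a double bond. N4 bears the formal negative charge and stands next to the carbonyl carbon. In partner B, C9 carries the methyl group and C3 carries the bromophenyl ring. Two bonds form, C1-C9 and N4-C3. C1-N2 drops to a single bond, and the triple bond between C9 and C3 drops to a double bond.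

What should such a pair cost? The forecaster reasoned that the alkyne was not strongly activated and that the dipole was fairly stabilized, and it inferred a figure for the barrier from those two points. And what should the saddle point look like? The forecaster expected C1-C9 to be the shorter and more advanced of the two forming bonds. It argued that N4-C3 should trail because an amide nitrogen would be a weaker nucleophile than a bare anion and because the aryl group on C3 would stand in the way. It pictured both forming bonds still long and the triple bond only partly bent. It concluded that the transition state would be central, roughly midway between reactants and product.

Now we turn to the calculation. How high is the climb? What follows is electronic energy at ωB97M-V/def2-TZVP on geometries from B3LYP-D3(BJ)/def2-SVP in the gas phase, with each barrier counted from the complex of the two partners, wherever nothing else is named. For this pair the calculation arrives at a barrier that comes to 20.0 kcal/mol above the complex of the two partners, in electronic energy at ωB97M-V/def2-TZVP//B3LYP-D3(BJ)/def2-SVP in the gas phase. The blind forecast of 20.0 kcal/mol for the barrier in electronic energy above the complex of the two partners at ωB97M-V/def2-TZVP//B3LYP-D3(BJ)/def2-SVP in the gas phase was exactly right, which counts as a hit. The far side of the path brings a reaction energy of -47.6 kcal/mol between the minima at the two ends of the path, in electronic energy at ωB97M-V/def2-TZVP//B3LYP-D3(BJ)/def2-SVP in the gas phase.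

Next, take the new carbon-carbon bond. The finished ring has C1-C9 measuring 1.52 Å at the product end of the path, and the saddle point has C1-C9 measuring 2.11 Å at the transition state. The forecast of 2.20 Å for C1-C9 was 0.09 Å too long, which counts as a hit. What about the carbon-nitrogen bond? In the finished ring you meet N4-C3 measuring 1.41 Å at the product end of the path, and at the saddle point you meet N4-C3 measuring 2.49 Å at the transition state. The forecast of 2.42 Å for N4-C3 was 0.07 Å too short, which counts as a hit.

Now for the electrons: the bond orders are of Wiberg's kind, in the IAO basis and the charges are IAO charges, at B3LYP-D3(BJ)/def2-SVP. How far have the bonds come? The forming pair stands at a bond order of 0.37 for C1-C9 at the transition state and a bond order of 0.18 for N4-C3. The old multiple bonds stand at a bond order of 1.37 for C1-N2 and a bond order of 2.38 for C9-C3. C1-C9 has covered 37% of the way to its product bond order, and N4-C3 has covered 17% of the way to its product bond order. Along the path C1-C9 changes before N4-C3. Does either partner carry net charge at that point? The calculation assigns a net charge of 0.00 e on partner A at the transition state and a net charge of 0.00 e on partner B at the transition state. Along the path the bonds change in one stage. The two forming bonds have made 27% of their change in bond order on average at the transition state. The blind forecast that the transition state would be central does not hold: the saddle point is early.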